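`CC[n:4]1[n:7][c:8](-c2ccc([N+](=O)[O-])cc2)[o:1][c:2]1=O`

What happens to the bonds C8-O1 and N4-C2 in `CC[n:4]1[n:7][c:8](-c2ccc([N+](=O)[O-])cc2)[o:1][c:2]1=O>>CC[N-:4][N+:7]#[C:8]c1ccc([N+](=O)[O-])cc1.O=[C:2]=[O:1]`, and how far and which way is the barrier of this step corrected?

As drawn, from left to right, this step is a loss of carbon dioxide from a 1,3,4-oxadiazol-2(3H)-one to a nitrile imine.

Two bonds break, C8-O1 and N4-C2, and the drawing marks no bond that forms. The reactant is one molecule built on a five-membered ring, whose atoms run N4, N7, C8, O1, C2 and back to N4. N4 carries the ethyl group and is joined to N7 and C2. N7 carries no substituent and has its ring double bond to C8. C8 carries a para-nitrophenyl group and is joined to O1. C2 stands between N4 and O1 and carries the carbonyl oxygen. Breaking C8-O1 separates O1 from the carbon with the aryl group. Breaking N4-C2 separates C2 from the nitrogen with the ethyl group. The ring is cut at two places, and the fragment of O1, C2 and the carbonyl oxygen is the second product. In that product C2-O1 rises to a double bond, and C2 bears two double bonds to oxygen. In the other product, an open chain, C8-N7 rises to a triple bond; C8 bears the aryl group, N7 bears a formal positive charge, and N4 bears the ethyl group and a formal negative charge.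

The two barriers are taken from the reactant at its lowest located minimum; one level serves throughout, B3LYP-D3(BJ)/def2-SVP, for geometries and harmonic frequencies too; free energies are for an ideal gas at 1 atm, 298.15 K; in this class one molecule passes through the saddle point. The Gibbs free energy of activation is the electronic barrier plus the changes in zero-point energy and thermal enthalpy, plus the entropy term, which is minus the temperature times the change in entropy. This step's barrier goes from 55.7 kcal/mol in electronic energy to 51.0 kcal/mol in free energy: by -4.7 kcal/mol. In the 92 steps counted for this class the median correction is -5.0 kcal/mol, four in five from -5.7 kcal/mol to -4.2 kcal/mol; this step's correction lies inside that range. On a further step of the class take 5.0 kcal/mol off the electronic barrier and keep a margin of 0.8 kcal/mol: that held in at least four of five counted steps. Applied here the rule yields 50.7 kcal/mol, the calculation 51.0 kcal/mol; that leaves 0.3 kcal/mol, which is inside the margin.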